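Which bonds have to be made and broken in `C[C@H:8]1[CH2:1][CH:4]=[N:3]1>>C/[CH:8]=[N:3]/[CH:4]=[CH2:1]`? C1-C8 breaks, C1-C4 rises to a double bond, N3-C8 rises to a double bond, and C4-N3 drops to a single bond. Read the ring as drawn: C8, C1, C4 and N3 make a ring of four atoms, the methyl group stands on C8, and C4 is doubly bonded to N3. What do you get when the ring is open? You get a chain running C1, C4, N3, C8, with C1 as the methylene end and the methyl group still on C8.

The step drawn here, read from left to right, is a four-electron ring opening of a 1-azetine.

Where does the geometry come from? The saddle point and the minima on both sides were optimised at B3LYP-D3(BJ)/def2-SVP, in the gas phase, and every other level you will meet here is a single point on those geometries. Two questions stay open. How high is the barrier to breaking C1-C8? And how far does that number differ from one level to the next? You need one convention in hand before any number. Barriers are counted from the reactant at its lowest located minimum; unless something else is named they are given in electronic energy, in the gas phase, at B3LYP-D3(BJ)/def2-SVP.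

We take the shifts before the barriers themselves, one level at a time, one name after another. What happens at B3LYP/6-31G(d)? Going from B3LYP-D3(BJ)/def2-SVP to B3LYP/6-31G(d)//B3LYP-D3(BJ)/def2-SVP, in electronic energy in the gas phase, moves the barrier, counted from the reactant at its lowest located minimum, by 0.9 kcal/mol, which counts as about the same. Now turn to another name altogether: what about PBE0-D3(BJ)/def2-SVP? Going from B3LYP-D3(BJ)/def2-SVP to PBE0-D3(BJ)/def2-SVP//B3LYP-D3(BJ)/def2-SVP, in electronic energy in the gas phase, raises the barrier, counted from the reactant at its lowest located minimum, by 2.9 kcal/mol. Then comes ωB97X-D/def2-SVP, and what do you find there? Going from B3LYP-D3(BJ)/def2-SVP to ωB97X-D/def2-SVP//B3LYP-D3(BJ)/def2-SVP, in electronic energy in the gas phase, raises the barrier, counted from the reactant at its lowest located minimum, by 4.9 kcal/mol. Two levels remain. What do you find at ωB97X-D/6-311+G(d,p)? Going from B3LYP-D3(BJ)/def2-SVP to ωB97X-D/6-311+G(d,p)//B3LYP-D3(BJ)/def2-SVP, in electronic energy in the gas phase, raises the barrier, counted from the reactant at its lowest located minimum, by 3.7 kcal/mol. And what about ωB97X-D/def2-TZVP? Going from B3LYP-D3(BJ)/def2-SVP to ωB97X-D/def2-TZVP//B3LYP-D3(BJ)/def2-SVP, in electronic energy in the gas phase, raises the barrier, counted from the reactant at its lowest located minimum, by 3.5 kcal/mol.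

Those are the shifts. Now the barriers themselves, in that same order, beginning where the geometry was found. The calculation gives a 31.3 kcal/mol barrier in electronic energy above the reactant at its lowest located minimum at B3LYP-D3(BJ)/def2-SVP in the gas phase. Then you read a 32.1 kcal/mol barrier in electronic energy above the reactant at its lowest located minimum at B3LYP/6-31G(d)//B3LYP-D3(BJ)/def2-SVP in the gas phase. Next stands a 34.1 kcal/mol barrier in electronic energy above the reactant at its lowest located minimum at PBE0-D3(BJ)/def2-SVP//B3LYP-D3(BJ)/def2-SVP in the gas phase. For the ring opening you then have a 36.2 kcal/mol barrier in electronic energy above the reactant at its lowest located minimum at ωB97X-D/def2-SVP//B3LYP-D3(BJ)/def2-SVP in the gas phase. The step also carries a 34.9 kcal/mol barrier in electronic energy above the reactant at its lowest located minimum at ωB97X-D/6-311+G(d,p)//B3LYP-D3(BJ)/def2-SVP in the gas phase. The series of barriers closes with a 34.7 kcal/mol barrier in electronic energy above the reactant at its lowest located minimum at ωB97X-D/def2-TZVP//B3LYP-D3(BJ)/def2-SVP in the gas phase.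

Now the two ends of the step: how does the open chain `C=C/N=C/C` stand against the ring `C[C@H]1CC=N1`? For this step the calculation holds a reaction energy in electronic energy between the separate, relaxed molecules of the two sides at B3LYP-D3(BJ)/def2-SVP in the gas phase that comes to -10.9 kcal/mol and a reaction energy in electronic energy between the separate, relaxed molecules of the two sides at B3LYP/6-31G(d)//B3LYP-D3(BJ)/def2-SVP in the gas phase that comes to -10.1 kcal/mol. Going on through the levels, you meet a reaction energy in electronic energy between the separate, relaxed molecules of the two sides at PBE0-D3(BJ)/def2-SVP//B3LYP-D3(BJ)/def2-SVP in the gas phase that comes to -5.5 kcal/mol and a reaction energy in electronic energy between the separate, relaxed molecules of the two sides at ωB97X-D/def2-SVP//B3LYP-D3(BJ)/def2-SVP in the gas phase that comes to -4.9 kcal/mol. The list ends with a reaction energy in electronic energy between the separate, relaxed molecules of the two sides at ωB97X-D/6-311+G(d,p)//B3LYP-D3(BJ)/def2-SVP in the gas phase that comes to -5.5 kcal/mol and a reaction energy in electronic energy between the separate, relaxed molecules of the two sides at ωB97X-D/def2-TZVP//B3LYP-D3(BJ)/def2-SVP in the gas phase that comes to -6.2 kcal/mol.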